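If the carbonyl bridge leaves this bicyclic ester as carbon monoxide, how much does the barrier depend on the level of theory?

Begin with the bonds, reading the labels in `CCOC(=O)[C:9]1=[CH:3][C@H:4]2CC[C@@H:6]1[C:8]2=[O:7]`. Two bonds break, C4-C8 and C6-C8, and none forms. C8 is the one-carbon bridge between C4 and C6, and it carries O7 as a ketone. C8 and O7 leave as `[C-]#[O+]`. What stays behind is a ring of six atoms: C9, C3, C4, two methylene carbons and C6. Within that ring, C4-C3 rises to a double bond, C9-C6 rises to a double bond, and C3-C9 drops to a single bond; outside it, C8-O7 rises to a triple bond. The product ring is `CCOC(=O)[C:9]1=[CH:6]CC[CH:4]=[CH:3]1`, with the ester group on C9.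

The saddle point of this step and the minima on both sides were optimised at B3LYP-D3(BJ)/def2-SVP, and each other level is a single point on those geometries. Two questions are open. How high is the barrier at each of these levels, and how far does the number differ from one level to another?

The level is B3LYP-D3(BJ)/def2-SVP in the gas phase and the energies are given in electronic energy, unless something else is named; a barrier is counted from the reactant at its lowest located minimum. Take the shifts to begin with. Set against B3LYP-D3(BJ)/def2-SVP, PBE0-D3(BJ)/def2-TZVP//B3LYP-D3(BJ)/def2-SVP raises the barrier, counted from the reactant at its lowest located minimum, by 4.6 kcal/mol, both in electronic energy in the gas phase. For the remaining single point, set against B3LYP-D3(BJ)/def2-SVP, ωB97X-D/6-311+G(d,p)//B3LYP-D3(BJ)/def2-SVP raises the barrier, counted from the reactant at its lowest located minimum, by 5.7 kcal/mol, both in electronic energy in the gas phase.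

Now for the barriers themselves, in the same order, with the geometry's own level in front. Keeping the structures of the saddle point and of the minima on both sides as B3LYP-D3(BJ)/def2-SVP gave them, the barrier in electronic energy above the reactant at its lowest located minimum in the gas phase is 32.0 kcal/mol at B3LYP-D3(BJ)/def2-SVP, 36.5 kcal/mol at PBE0-D3(BJ)/def2-TZVP and 37.7 kcal/mol at ωB97X-D/6-311+G(d,p).

One question remains for you: what separates the bridged ketone from the two products at the end of the step? The calculation has a reaction energy of 9.5 kcal/mol in electronic energy between the separate, relaxed molecules of the two sides at B3LYP-D3(BJ)/def2-SVP in the gas phase. Next stands a reaction energy of 16.2 kcal/mol in electronic energy between the separate, relaxed molecules of the two sides at PBE0-D3(BJ)/def2-TZVP//B3LYP-D3(BJ)/def2-SVP in the gas phase, and then comes a reaction energy of 9.8 kcal/mol in electronic energy between the separate, relaxed molecules of the two sides at ωB97X-D/6-311+G(d,p)//B3LYP-D3(BJ)/def2-SVP in the gas phase.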